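The question: over which path and what barrier does `CN(C)C(=O)[C:1](=[CH2:7])[CH2:6][S:5][C:2]#[N:3]>>CN(C)C(=O)[C:1]([CH2:7][N:3]=[C:2]=[S:5])=[CH2:6]` run from left to right?

The dimethylamide group sits on C1, the central carbon of the allyl unit, which also bears the methylene ends C6 and C7. C6 is bound to S5, and C7 is double-bonded to C1. S5 carries the cyano group, with C2 triple-bonded to N3. Neither methylene end carries a further group. As drawn, N3-C7 forms and S5-C6 breaks. C6-C1 rises to a double bond, C1-C7 drops to a single bond, C2-S5 rises to a double bond, and N3-C2 drops to a double bond. C7, C1, C6, S5, C2 and N3 are the reacting atoms, and at the transition state they form a ring of six atoms.

As drawn, from left to right, this step is a [3,3]-sigmatropic rearrangement of an allylic cyanate or thiocyanate to an isocyanate or isothiocyanate.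

The forecaster reasoned that S5-C6 was a long and weak bond and that sulfur was a good leaving atom. It expected the cyano nitrogen to be a poor nucleophile until the triple bond began to bend. From this one would expect S5-C6 to change before N3-C7. The forecaster pictured a single concerted step with one transition state roughly midway along the path. The forecaster judged the height of the barrier from this type of allylic shift.

Now the path itself. Here the level is B3LYP-D3(BJ)/def2-SVP in the gas phase, energies are told in electronic energy and a barrier is measured from the minimum at the reactant end of the path, save where something else is named. The bond orders are of Wiberg's kind, in the IAO basis.

Take the pair N3-C7 and S5-C6: the point at 1% of the stretch of the path in which the bonds change has an electronic energy at B3LYP-D3(BJ)/def2-SVP in the gas phase of 6.7 kcal/mol above the minimum at the reactant end of the path, with 2.75 Å for N3-C7 (bond order 0.03), 1.98 Å for S5-C6 (0.86).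

Where does the transition state lie? The transition state comes at 42% of the stretch of the path in which the bonds change.

How far have the two bonds changed there? The blind forecast that the transition state would be central holds: the two forming and breaking bonds have made 50% of their change in bond order at the transition state, on average: by that measure (under 40% early, over 60% late) it is central; where it lies on the way, in per cent of the stretch, is another measure.

How do N3-C7 and S5-C6 stand against each other at that point? At the transition state, N3-C7 is less advanced than S5-C6.

And do N3-C7 and S5-C6 change together or one after the other along the whole path? The blind forecast that S5-C6 would change before N3-C7 along the path has the numbers leaning in its favour: they put S5-C6 ahead at the transition state, though not by enough on every measure for a firm call.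

How high is the barrier? The calculation finds a barrier that comes to 29.7 kcal/mol above the minimum at the reactant end of the path, in electronic energy at ωB97M-V/def2-TZVP//B3LYP-D3(BJ)/def2-SVP in the gas phase. The energies of the path itself give a barrier that comes to 21.4 kcal/mol above the minimum at the reactant end of the path, in electronic energy at B3LYP-D3(BJ)/def2-SVP in the gas phase. The blind forecast of 27.0 kcal/mol for the barrier in electronic energy above the minimum at the reactant end of the path at B3LYP-D3(BJ)/def2-SVP in the gas phase lies 5.6 kcal/mol over the calculated value.

Now N3-C7 and S5-C6 once more: the point at 98% of the stretch of the path in which the bonds change has an electronic energy at B3LYP-D3(BJ)/def2-SVP in the gas phase of 1.2 kcal/mol above the minimum at the reactant end of the path, with 1.48 Å for N3-C7 (bond order 0.93), 3.34 Å for S5-C6 (0.02).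

The path goes on beyond the point at 98% of that stretch: the energy there is still 10.9 kcal/mol above the minimum at the product end of the path. The calculation gives a reaction energy of -9.7 kcal/mol between the minima at the two ends of the path, in electronic energy at B3LYP-D3(BJ)/def2-SVP in the gas phase.

How many stages does the path have? The blind forecast that the path would run in one stage holds: the path has a single stage. On the same geometries the more reliable ωB97M-V/def2-TZVP gives this step a reaction energy of -1.6 kcal/mol.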